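The trifluoromethyl member is `FC(F)(F)[C:9]1=[CH:5][CH2:7]C[CH2:3]1>>FC(F)(F)[C:9]1=[CH:3]C[CH:7]=[CH:5]1.[H][H]`, and the trimethylsilyl member is `C[Si](C)(C)[C:9]1=[CH:5][CH2:7]C[CH2:3]1>>C[Si](C)(C)[C:9]1=[CH:3]C[CH:7]=[CH:5]1.[H][H]`.

Taken from left to right as drawn, the one reaction is a loss of dihydrogen from a five-membered ring (a 1,4-elimination across the ring) and so is the other.

Common to both reactions is the carbon ring, whose atoms bear the same labels in the two members. On the left-hand side of each stands one molecule: a ring with one carbon-carbon double bond, C5-C9, with H7 on C7 and H3 on C3. On the right-hand side stand two molecules: a ring with two carbon-carbon double bonds, and dihydrogen. H7-H3 forms, and H7-C7 and C3-H3 break. C7-C5 rises to a double bond, as does C9-C3, and C5-C9 drops to a single bond. The one group that changes is the substituent on C9: trifluoromethyl in the one member, trimethylsilyl in the other. On both sides it sits on C9, an atom with two ring bonds that change. That atom stands next to C3, which gives up H3, and further off from C7, with C5 between them.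

Structures are not part of the comparison: reactants and products are those of B3LYP-D3(BJ)/def2-SVP, and so are the harmonic frequencies; for both members the reaction energy is taken between the separate, relaxed molecules of the two sides, right-hand side less left-hand side; the four reaction energies are computed at B3LYP-D3(BJ)/def2-SVP for the gas phase; lower means further towards the negative; at 1.0 kcal/mol or less apart, two reaction energies are too close to call; the conditions behind a free energy are an ideal gas at 1 atm for each molecule, and 298.15 K; both reactions split one molecule into two; the entropy gained with the new free motion enters only the free energy, with a minus sign.

The trifluoromethyl member has a reaction energy of 33.7 kcal/mol in electronic energy, the trimethylsilyl member one of 32.6 kcal/mol: a difference of 1.1 kcal/mol, and the trimethylsilyl member lies lower.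

In free energy the trifluoromethyl member shows a reaction energy of 17.8 kcal/mol, the trimethylsilyl member one of 16.9 kcal/mol; with a difference of 0.9 kcal/mol no lower member is named.

On paper, the trimethylsilyl member's reaction forwards and the trifluoromethyl member's backwards add up to an exchange, whose energy is the trimethylsilyl member's reaction energy less the trifluoromethyl member's.

As the kind of energy changes, the trifluoromethyl member's reaction energy shifts by -15.9 kcal/mol, the trimethylsilyl member's by -15.7 kcal/mol; the difference between the two changes by 0.2 kcal/mol, from -1.1 kcal/mol to -0.9 kcal/mol.

For 213 pairs from 178 reactions of the class, a pair's difference changes by a median of 0.2 kcal/mol, against 14.7 kcal/mol for a reaction energy alone, both as sizes; in eight pairs out of ten the change is 0.4 kcal/mol or less; for the 88 pairs that can be ranked in electronic energy, the ranking in free energy is the same in 74, reversed in none and too close to call in 14; this pair is part of that count.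

If the pair is a new one of this class, no correction is applied: the difference in electronic energy is taken over in free energy, and eight times out of ten that misses by 0.4 kcal/mol or less; the ranking is kept in 74 of 88 ranked pairs; the 0.2 kcal/mol of a difference compares with 14.7 kcal/mol for a reaction energy on its own: at least double; the counts compare one setting with the other and give no verdict on the harmonic treatment.

For this pair the rule is off by 0.2 kcal/mol, a miss within the 0.4 kcal/mol that covers eight pairs in ten; the trimethylsilyl member lies lower in electronic energy, while in free energy no lower member can be named.

How often such an estimate holds was counted on some computed cases of the class; for further cases it may hold less often.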